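A: Start from the drawings. The amino member is `N[c:7]1[cH:4]o[c:3](N)[cH:8]1`, the tert-butyl member is `CC(C)(C)[c:3]1[cH:8][c:7](N)[cH:4]o1`. Both are furans with an amino group on C7. The group that varies sits on C3, a carbon bonded to the ring oxygen.

B: And C3 is itself a reacting atom?

A: Yes. The whole step for the amino member is `N[c:3]1o[cH:4][c:7](N)[cH:8]1>>N[C@@:3]12O[C@@H:4]1[C:7](N)=[CH:8]2`. C3-C4 forms across the oxygen, which gives an oxirane fused to a cyclobutene. The varied group stands directly on one end of the new bond.

B: What would one say from the structures alone?

A: The forecaster reasoned that C3 would turn electron-deficient as it goes from planar to tetrahedral. It thought that a nitrogen lone pair could feed into that centre, and that a carbon bound to both nitrogen and oxygen should gain extra stabilisation. The tert-butyl group was expected to give only weak donation. The forecaster assumed that the amino group on C7 would roughly cancel between the members. It expected the amino member to have the lower barrier, with some loss of reactant conjugation taken off the difference.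

B: Conventions, then the outcome.

A: Throughout, energies are given in electronic energy at ωB97M-V/def2-TZVP//B3LYP-D3(BJ)/def2-SVP in the gas phase, unless something else is named, and a barrier is counted from the minimum at the reactant end of the path. On the order of the two: the blind forecast that the amino member would have the lower barrier holds: the barrier in electronic energy above the minimum at the reactant end of the path at ωB97M-V/def2-TZVP//B3LYP-D3(BJ)/def2-SVP in the gas phase for the amino member, 75.1 kcal/mol, is lower than that for the tert-butyl member, 89.9 kcal/mol.

B: And the size of the difference?

A: The blind forecast of 4.0 kcal/mol for the gap by which the amino member would lie below the other, both barriers taken in electronic energy above the minimum at the reactant end of the path at ωB97M-V/def2-TZVP//B3LYP-D3(BJ)/def2-SVP in the gas phase, came out 10.8 kcal/mol too small. Directly, the barrier in electronic energy above the minimum at the reactant end of the path at ωB97M-V/def2-TZVP//B3LYP-D3(BJ)/def2-SVP in the gas phase of the tert-butyl member lies 14.8 kcal/mol above that of the amino member.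

B: Now the saddle points. How far has the new bond come in each?

A: A definition comes with that: by bond order is meant the Wiberg bond order in the IAO basis, by charge the IAO charge, at B3LYP-D3(BJ)/def2-SVP. For the closing bond, the share of its change in bond order that C3-C4 has made at the transition state of the tert-butyl member, 39%, is smaller than that at the transition state of the amino member, 47%.

B: Where does that place each transition state along its path?

A: In the calculation the transition state of the amino member is central, and the transition state of the tert-butyl member is early.

B: The charges at the two ends of the new bond?

A: At the substituted carbon, the charge on C3 at the transition state of the tert-butyl member, 0.37 e, is more negative than that at the transition state of the amino member, 0.42 e. At the other end, the charge on C4 at the transition state of the amino member, -0.24 e, is more positive than that at the transition state of the tert-butyl member, -0.27 e.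

B: Where does the step end in energy?

A: For the two products, the reaction energy in electronic energy between the minima at the two ends of the path at ωB97M-V/def2-TZVP//B3LYP-D3(BJ)/def2-SVP in the gas phase for the amino member, 57.9 kcal/mol, is higher than that for the tert-butyl member, 56.0 kcal/mol.

B: What do the barriers look like at the level of the geometries?

A: The optimised structures yield a barrier for the amino member of 77.2 kcal/mol in electronic energy above the minimum at the reactant end of the path at B3LYP-D3(BJ)/def2-SVP in the gas phase. The other furan comes to a barrier for the tert-butyl member of 92.2 kcal/mol in electronic energy above the minimum at the reactant end of the path at B3LYP-D3(BJ)/def2-SVP in the gas phase.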